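In `C[C@@H:6]1[C:2](=[O:4])[CH2:7][CH:9]=[C:5]1c1ccc(Br)cc1>>C/[CH:6]=[C:5](\c1ccc(Br)cc1)[CH:9]=[CH2:7].[C-:2]#[O+:4]`, the carbonyl carbon C2 stands between C6, which carries a methyl group and one hydrogen, and the methylene carbon C7; the para-bromophenyl group sits on the alkene carbon C5, next to C6, and the other alkene carbon, C9, carries one hydrogen and is bonded to C7. As drawn, from left to right, this step is a cheletropic loss of carbon monoxide from a cyclic ketone to a diene. The reactant is a cyclic ketone with a five-membered ring that holds one carbon-carbon double bond. On the product side stand two molecules: the open-chain diene `[CH2:7]=[CH:9]/[C:5](=[CH:6]/C)c1ccc(Br)cc1` and carbon monoxide, `[C-:2]#[O+:4]`, drawn with a negative formal charge on C2 and a positive one on O4. The bonds C6-C2 and C7-C2 break, and the ring is lost. No bond appears between atoms that were unbonded in the ketone. C6-C5 rises to a double bond, and C9-C7 rises to a double bond, while C5-C9 drops to a single bond. C2-O4 is drawn double in the ketone and triple in carbon monoxide. C6 is a stereocentre in the ketone and an alkene carbon in the diene, where the methyl group on C6 and the aryl group on C5 are drawn cis. The geometries come from B3LYP-D3(BJ)/def2-SVP and stay the same at both levels; reaction energies are differences between the separate, relaxed molecules of the two sides; the energies are electronic, in the gas phase. This step's reaction energy reads 27.0 kcal/mol at B3LYP/def2-SVP and 30.5 kcal/mol at B3LYP-D3(BJ)/def2-SVP: a shift of +3.5 kcal/mol. For this class (454 counted steps), the same change of level shifts the reaction energy by +3.7 kcal/mol in the median, by +2.7 kcal/mol to +4.2 kcal/mol in eight of ten; this step, one of those counted, lies inside that span. Given a further step of the class, the estimate of the reaction energy at B3LYP-D3(BJ)/def2-SVP is the value at B3LYP/def2-SVP plus 3.7 kcal/mol, usually to within 1.0 kcal/mol, that span's farthest reach from its median; that margin is on the change of level alone. Applied to this step, the rule turns 27.0 kcal/mol into 30.7 kcal/mol (plus 3.7 kcal/mol); the value computed at B3LYP-D3(BJ)/def2-SVP is 30.5 kcal/mol; the difference, 0.2 kcal/mol, is inside the margin.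

How often such an estimate holds was counted on some computed cases of the class; for further cases it may hold less often.

With the geometries unchanged, a better level, ωB97M-V/def2-TZVP, gives this step a reaction energy of +25.1 kcal/mol.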